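Two bonds are at stake in `C[CH2:8][C:6]Cl>>C/[CH:8]=[CH:6]/Cl`: H8-C8 has to break and H8-C6 has to form. In the reactant C6 holds the chlorine and C8 and carries no hydrogen, while C8 holds the methyl group and two hydrogens, H8 among them. In the product C6 bears the former H8 and the chlorine, C8 bears the methyl group and one hydrogen, and C8-C6 rises to a double bond. The step drawn here, read from left to right, is a 1,2-shift of hydrogen in a singlet carbene.

What has to be known before anyone quotes a barrier for this move? Which kind of energy is meant? From which zero is it counted? Does the figure shift when the kind of energy or the method changes? Each of these questions needs an answer of its own.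

The convention has to stand in front of the number: unless something else is named, an energy here is an electronic energy at ωB97M-V/def2-TZVP on geometries from B3LYP-D3(BJ)/def2-SVP in the gas phase, and a barrier is counted from the reactant at its lowest located minimum. The calculation puts the saddle point at an 8.6 kcal/mol barrier in electronic energy above the reactant at its lowest located minimum at ωB97M-V/def2-TZVP//B3LYP-D3(BJ)/def2-SVP in the gas phase.

That figure is a bare electronic energy, and a sceptic asks next what the vibrations of the molecule do to it. Next in line is a 6.7 kcal/mol barrier in electronic energy with zero-point energy above the reactant at its lowest located minimum at ωB97M-V/def2-TZVP//B3LYP-D3(BJ)/def2-SVP in the gas phase. And once thermal terms enter? They bring a 6.4 kcal/mol barrier in enthalpy above the reactant at its lowest located minimum at ωB97M-V/def2-TZVP//B3LYP-D3(BJ)/def2-SVP in the gas phase. What remains to be asked of a free energy? The harmonic route yields a 7.4 kcal/mol barrier in free energy (harmonic, 1 atm) above the reactant at its lowest located minimum at ωB97M-V/def2-TZVP//B3LYP-D3(BJ)/def2-SVP in the gas phase. The softest vibrations can be handled separately, and that route yields a 7.2 kcal/mol barrier in free energy (low modes after Grimme, 1 atm) above the reactant at its lowest located minimum at ωB97M-V/def2-TZVP//B3LYP-D3(BJ)/def2-SVP in the gas phase.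

A standard state is the reference concentration or pressure to which the free energy of a dissolved species is referred. What does a change of that reference do here? One route now gives a 7.4 kcal/mol barrier in free energy (harmonic, 1 M) above the reactant at its lowest located minimum at ωB97M-V/def2-TZVP//B3LYP-D3(BJ)/def2-SVP in the gas phase. The other gives a 7.2 kcal/mol barrier in free energy (low modes after Grimme, 1 M) above the reactant at its lowest located minimum at ωB97M-V/def2-TZVP//B3LYP-D3(BJ)/def2-SVP in the gas phase. The geometry's own level can be asked the same thing, and there going from electronic energy to free energy (low modes after Grimme, 1 M) at B3LYP-D3(BJ)/def2-SVP in the gas phase lowers the barrier, counted from the reactant at its lowest located minimum, by 1.5 kcal/mol.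

All of this rests on one set of structures. What happens if those structures stay put and the energy method alone is exchanged? Keeping the structures of the saddle point and of the minima on both sides as B3LYP-D3(BJ)/def2-SVP gave them, the barrier in electronic energy above the reactant at its lowest located minimum in the gas phase is 10.0 kcal/mol at B3LYP-D3(BJ)/def2-SVP, 11.0 kcal/mol at B3LYP-D3(BJ)/6-31G(d), 8.9 kcal/mol at ωB97X-D/def2-TZVP and 8.6 kcal/mol at ωB97M-V/def2-TZVP. One of those steps can be stated as a shift: in electronic energy in the gas phase, the change from B3LYP-D3(BJ)/def2-SVP to ωB97X-D/def2-TZVP//B3LYP-D3(BJ)/def2-SVP lowers the barrier, counted from the reactant at its lowest located minimum, by 1.1 kcal/mol.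

Where does the step lead once H8 has arrived on C6? The calculation finds a reaction energy of -61.4 kcal/mol in electronic energy between the minima at the two ends of the path at B3LYP-D3(BJ)/def2-SVP in the gas phase. The same path shows a reaction energy of -58.4 kcal/mol in electronic energy between the minima at the two ends of the path at ωB97M-V/def2-TZVP//B3LYP-D3(BJ)/def2-SVP in the gas phase.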